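`C=C/[CH:8]=[N+:1](/C)[O-:6].FC(F)(F)[C:5]#[CH:2]>>C=C[C@H:8]1[N:1](C)[O:6][CH:2]=[C:5]1C(F)(F)F`

`CC/[CH:8]=[N+:1](/C)[O-:6].FC(F)(F)[C:5]#[CH:2]>>CC[C@@H:8]1[N:1](C)[O:6][CH:2]=[C:5]1C(F)(F)F`

The pair shown is made of two reactions of a single class: from left to right as drawn, a 1,3-dipolar cycloaddition of a nitrone to an alkyne each time.

The same alkyne stands on the left of both reactions: the vinyl member and the ethyl member each start from a terminal alkyne, with hydrogen on C2 and the trifluoromethyl group on C5. Beside it stands a nitrone, with C8 double-bonded to N1, and with a methyl group and O6 on N1; N1 carries the formal plus charge, O6 the formal minus. On the right of each reaction there is one molecule, and it holds a five-membered ring of C8, N1, O6, C2 and C5. Two bonds are new there: C8-C5 forms and O6-C2 forms. The C8-N1 double bond drops to a single bond, C5-C2 is a triple bond on the left and a double bond on the right, and the formal charges on N1 and O6 are gone. No pair of atoms loses its bond. The one thing changed from member to member is the group on C8: a vinyl group in the vinyl member, an ethyl group in the ethyl member. On both sides of the arrow that group is attached directly to C8, an atom whose bonds change, and on the right C8 is the ring carbon between N1 and C5.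

What is compared throughout is the reaction energy at B3LYP-D3(BJ)/def2-SVP in the gas phase; two reaction energies within 1.0 kcal/mol of each other are too close to call; otherwise the more negative one is named as the lower; one definition serves both members: right-hand side less left-hand side, taken between the separate, relaxed molecules of the two sides; the structures of reactants and products were optimised once, at B3LYP-D3(BJ)/def2-SVP, and their harmonic frequencies come from that level too; zero-point correction means adding, for each molecule, the energy that its harmonic vibrations keep at absolute zero.

The reaction energies in electronic energy are -51.5 kcal/mol (the vinyl member) and -58.3 kcal/mol (the ethyl member): the ethyl member is lower in reaction energy by 6.8 kcal/mol.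

Taken in the zero-point-corrected energy, the reaction energy is -47.8 kcal/mol in the vinyl member's case and -54.4 kcal/mol in the ethyl member's; the two differ by 6.6 kcal/mol, with the ethyl member the lower.

Subtracting the vinyl member's reaction energy from the ethyl member's gives the energy of a formal exchange: the ethyl member's reaction forwards, the vinyl member's backwards.

On going from electronic energy to the zero-point-corrected energy the reaction energy of the vinyl member shifts by +3.7 kcal/mol, the one of the ethyl member by +3.9 kcal/mol; that takes the difference from -6.8 kcal/mol to -6.6 kcal/mol: a change of 0.2 kcal/mol.

In this class, where 301 pairs of 307 reactions are counted, the median sizes are 4.0 kcal/mol for the shift of a reaction energy and 0.2 kcal/mol for the change of a difference; in eight pairs out of ten the change stays at 0.4 kcal/mol or less; 193 pairs can be ranked in electronic energy, and in the zero-point-corrected energy the ranking is unchanged in 187, reversed in none and lost, as too close, in 6; that count includes this pair.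

For one more pair from the class, take the difference as it stands in electronic energy and use that value in the zero-point-corrected energy: eight pairs out of ten stay within 0.4 kcal/mol; in 187 of the 193 ranked pairs the lower member stays the same; one reaction energy alone shifts by 4.0 kcal/mol in the median, at least double the 0.2 kcal/mol of a difference; whether the harmonic treatment is right in itself, these counts do not say.

Carried over unchanged, this pair's difference would be off by 0.2 kcal/mol, within the 0.4 kcal/mol allowed; the ranking is the same both times: the ethyl member lies lower in electronic energy and in the zero-point-corrected energy.

How often such an estimate holds was counted on some computed cases of the class; for further cases it may hold less often.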